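Question: for `C[C:6](C)=[CH2:1].N#C[CH:2]([C:9]#N)[CH3:3]>>N#C[CH:2]=[CH2:3].C[C:6](C)([C:9]#N)[CH3:1]`, which bonds change, how does the saddle point look, and how high is the barrier?

Read the groups off the structures. In `C[C:6](C)=[CH2:1]` the alkene carbon C6 carries two methyl groups, and C1 is an unsubstituted methylene end. In `N#C[CH:2]([C:9]#N)[CH3:3]` the carbon C2 carries two cyano groups, one of them through C9, and next to it stands the methyl carbon C3 with H3. The products are `N#C[CH:2]=[CH2:3]` and `C[C:6](C)([C:9]#N)[CH3:1]`. Two bonds form, C1-H3 and C6-C9. Two bonds break, H3-C3 and C9-C2. Between the drawings C2-C3 rises to a double bond and C6-C1 drops to a single bond. The reacting atoms form a ring of six atoms at the transition state.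

From the structures the forecaster reasoned that handing a whole cyano group from one carbon to another should be costly, since a strong bond between carbons would have to be given up. It thought that the cyano group remaining on C2 and the two methyl groups on C6 would ease this cost somewhat. The forecaster argued that hydrogen should move easily and the cyano carbon should not. It therefore expected H3 to sit somewhat nearer to C1 than to C3 at the saddle point, and it expected the change in C1-H3 to be slightly further along than that in H3-C3.

The saddle point and the energies are the RGD1 data set's: electronic energies at B3LYP-D3/TZVP in the gas phase, each side as the set optimised it, each molecule on its own. The set assigned the saddle point to this reaction with a trained classifier and reports no path followed from it at a DFT level. Bond orders (Wiberg, IAO basis) and IAO charges are ours, at B3LYP-D3(BJ)/def2-SVP on the set's geometries.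

The optimised saddle point has C1-H3 at 1.37 Å and C6-C9 at 1.74 Å and H3-C3 at 1.28 Å and C9-C2 at 1.77 Å at the transition state. The guess that H3 would sit nearer to C1 than to C3 did not hold. For the new bond to hydrogen, the forecast of 1.38 Å for C1-H3 was 0.01 Å too long, which counts as a hit. On the bond that gives H3 away: the forecast of 1.42 Å for H3-C3 was 0.14 Å too long, which counts as a hit.

How far has each bond come? On the hydrogen side, C1-H3 has made 44% of its change in bond order, and H3-C3 has made 45% of its change in bond order. The blind forecast that C1-H3 would be further along than H3-C3 at the transition state stays open: the calculation does not settle it. On the cyano side, C6-C9 has made 67% of its change in bond order at the transition state, and C9-C2 has made 37% of its change in bond order. Within this pair, at the transition state, C6-C9 is further along than C9-C2. Set against the bond that releases hydrogen, at the transition state, C6-C9 is further along than H3-C3. Over all four, the four forming and breaking bonds have made 48% of their change in bond order on average at the transition state, and this is a central transition state.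

Now the energies. The calculation finds a 62.8 kcal/mol barrier above the separate reactants. As to its height, the blind forecast of 45.0 kcal/mol for the barrier was 17.8 kcal/mol too low. The two sides differ by a -6.6 kcal/mol reaction energy. The back reaction faces a reverse barrier of 69.4 kcal/mol above the separate products.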